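I write them down: the first reaction, `[NH2+:2]=[CH-:8].C/C=N\[C:13]#[N:10]>>[H]/[N:2]=[CH:8]/[C:13](/N=C\C)=[N:10]\[H]`; then the second reaction, `C[C:9](C)=[NH+:6][C-:4](C)C.C=[C:14]=[CH2:12]>>C=[C:14]1[CH2:12][C:9](C)(C)[NH:6][C:4]1(C)C`. Which barrier stands higher, that of the carbon-nitrogen species adding across the cyano group or that of the azomethine ylide closing a ring on allene, and how far apart do the two lie in free energy?

I start on the left of the first reaction. The species `[NH2+:2]=[CH-:8]` has just two heavy atoms, N2 and C8, joined by a double bond. N2 carries a plus charge and C8 a minus charge. N2 bears hydrogens, H2 among them, and C8 bears a hydrogen of its own. Next to it stands `C/C=N\[C:13]#[N:10]`. I read that one from the methyl end: a methyl group, an imine carbon, an imine nitrogen, then the cyano group. The cyano group is C13 triple-bonded to N10. C13 is the carbon joined to the imine nitrogen. I find no formal charge on this molecule.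

Now the right side, `[H]/[N:2]=[CH:8]/[C:13](/N=C\C)=[N:10]\[H]`. C8 is bonded to C13, and I mark C13-C8 as a new bond. H2 has left N2 and sits on N10. N10-H2 forms. N2-H2 breaks. That makes two bonds formed and one broken. C13-N10 drops to a double bond. N2 and C8 stay joined by a double bond. I check each atom in turn. C8 began with N2 as its one heavy neighbour and ends with N2 and C13. C13 began with the imine nitrogen and N10 and ends with those two and C8. N10 began bare of hydrogen and ends bearing H2. What is new at the end is a chain with a nitrogen-hydrogen imine unit on each of its central carbons. The methyl-bearing imine is still there, on C13. The plus and minus charges are gone.

Now the second reaction. On its left stands the azomethine ylide `C[C:9](C)=[NH+:6][C-:4](C)C`. N6 sits between C9 and C4. C9 carries two methyl groups and a double bond to N6. C4 carries two methyl groups and a minus charge. N6 carries a plus charge and a hydrogen. Beside it stands allene, `C=[C:14]=[CH2:12]`. C14 is the middle carbon, double-bonded to C12 on one side and to an unlabelled methylene end on the other.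

On the right I find `C=[C:14]1[CH2:12][C:9](C)(C)[NH:6][C:4]1(C)C`. I walk round it: C14, C12, C9, N6, C4, back to C14. That is a ring of five atoms. C4-C14 forms. C9-C12 forms. Two bonds form, and I find none broken. C9-N6 drops to a single bond. C12-C14 drops to a single bond. The unlabelled methylene end keeps its double bond to C14 and now stands outside the ring. C4 ends bonded to N6, to its two methyl groups and to C14. C9 ends bonded to N6, to its two methyl groups and to C12. The hydrogen on N6 stays where it was. The charges are gone here too.

I lay the two side by side. Each left side holds a nitrogen with a plus charge and a carbon with a minus charge, and each right side is neutral. The first reaction makes one new carbon-carbon bond and the second makes two. The first ends as an open chain and the second as a ring. A hydrogen moves from nitrogen to nitrogen in the first reaction alone. The drawings differ in much else besides, from the cyano group to the methyl groups on the ylide.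

Read across the two drawings, one or more of the bonds that form or break in the first reaction end at a hydrogen atom, in the second reaction none does; both start from two molecules and end as one; the two are paired because their electronic barriers lie within 5.0 kcal/mol, their heavy atoms within three, they share no molecule and are not of one class.

Each barrier is counted from the separated molecules; all stand at ωB97M-V/def2-TZVP on geometries from B3LYP-D3(BJ)/def2-SVP in the gas phase.

Zero-point and thermal terms come from a frequency calculation at B3LYP-D3(BJ)/def2-SVP, at 298.15 K.

The first reaction's barrier in kcal/mol: electronic energy 1.6; with zero-point energy 2.4; enthalpy 1.5; free energy (harmonic, 1 atm) 13.3; free energy (low modes after Grimme, 1 M) 11.9.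

The barrier of the second reaction, kind by kind, in kcal/mol: 0.3 (electronic energy), 2.4 (with zero-point energy), 1.5 (enthalpy), 14.2 (free energy, harmonic, 1 atm), 12.3 (free energy, low modes after Grimme, 1 M).

From 1 atm to 1 M both free-energy barriers fall by 1.9 kcal/mol at 298.15 K (RT ln 24.46): in each reaction two molecules become one saddle point.

What is left of the last step once the standard state is set aside, about +0.5 in the first reaction and about -0.1 kcal/mol in the second, is the low modes' treatment after Grimme.

The first reaction's barrier is the higher by 1.3 kcal/mol in electronic energy; in free energy (low modes after Grimme, 1 M) no more than 1.0 kcal/mol lies between the two.

Step by step, the first reaction's barrier less the second's changes by -1.3 with zero-point energy, by 0.0 on the way to enthalpy, by -0.9 on the way to free energy and by +0.5 kcal/mol in the last step: together -1.7 kcal/mol, from +1.3 kcal/mol in electronic energy to -0.4 kcal/mol in free energy (low modes after Grimme, 1 M); a plus raises the first reaction's barrier against the second's.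

The largest of the four parts is that of zero-point energy; among pairs of this kind (a hydrogen at the changing bonds in one reaction alone; both from two molecules to one) chosen as this one is, computed alike, in which one step leads at all, it is that step in 57 of every 100.

Adding zero-point energy moves the first reaction's barrier by +0.8 and the second reaction's by +2.1 kcal/mol: the first reaction's step is the lower.

On the left of the reaction with the cyano group, N2-H2 breaks at the positively charged nitrogen.

Counted off the drawings, the first reaction has seven bonds to hydrogen at its start and the second seventeen.

The first reaction has seven modes above 2,500 cm-1 in the two separate molecules and six at the saddle point; the second has seventeen and seventeen; in both the first count equals the number of bonds to hydrogen atoms; in the first reaction one bond to hydrogen breaks, N2-H2, and one such mode is missing at the saddle point; in the second reaction none breaks and none is missing.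

The first reaction's zero-point step has -4.6 from the modes above 2,500 cm-1 and +5.4 kcal/mol from all other modes together, the second's +0.5 and +1.6 kcal/mol: the part of the modes above 2,500 cm-1 is the lower in the first reaction.

What the modes above 2,500 cm-1 take in the first reaction, all other modes together more than give back.

The zero-point step is the lower where a hydrogen is among the atoms whose bonds form or break, as in 67 of 100 pairs of this kind; here every pair of the kind is counted, whichever step leads, and only the two zero-point steps are compared.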